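`O=[N+]([O-])c1cccc([C:6]([CH2:2][CH2:8][CH:4]=[CH2:9])=[CH2:7])c1`

We begin with the ring of six atoms in which the bonds change, C7, C6, C2, C8, C4 and C9, and we keep the whole step in front of us: `O=[N+]([O-])c1cccc([C:6]([CH2:2][CH2:8][CH:4]=[CH2:9])=[CH2:7])c1>>O=[N+]([O-])c1cccc([C:6](=[CH2:2])[CH2:7][CH2:9][CH:4]=[CH2:8])c1`. On the left, C6 carries the benzene ring with its nitro group. C6 is double-bonded to C7 and singly bonded to C2. C2 is bonded to C8, C8 to C4, and C4 is double-bonded to the end carbon C9. On the right, C6 carries the same benzene ring, with a double bond to C2, and the chain runs through C7 and C9 to C4, with a double bond between C4 and C8. Reading across the arrow, C9-C7 forms and C8-C2 breaks. C4-C8 rises to a double bond, and so does C2-C6. C9-C4 drops to a single bond, and so does C6-C7. At the saddle point, these six atoms lie roughly as in the boat form of cyclohexane, not as in its chair form.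

The step drawn here, read from left to right, is a Cope rearrangement. The molecules on the two sides of this step are the same, though atoms have changed places: the step is degenerate.

What do we want to know at the board? How high is the saddle point between these two ends? Which number do we quote as its barrier as we pass from one kind of energy to the next? And where does the path end, measured against where it began?

One convention comes before any number: what follows is electronic energy at ωB97M-V/def2-TZVP on geometries from B3LYP-D3(BJ)/def2-SVP in the gas phase, with each barrier counted from the reactant at its lowest located minimum, wherever nothing else is named.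

We take the bare electronic energy as our start, and the saddle point stands at a barrier of 43.5 kcal/mol above the reactant at its lowest located minimum, in electronic energy at ωB97M-V/def2-TZVP//B3LYP-D3(BJ)/def2-SVP in the gas phase. Now we bring in the zero-point energy, and the calculation places it at a barrier of 42.4 kcal/mol above the reactant at its lowest located minimum, in electronic energy with zero-point energy at ωB97M-V/def2-TZVP//B3LYP-D3(BJ)/def2-SVP in the gas phase. Next comes enthalpy, with a barrier of 41.8 kcal/mol above the reactant at its lowest located minimum, in enthalpy at ωB97M-V/def2-TZVP//B3LYP-D3(BJ)/def2-SVP in the gas phase.

For this saddle point, we write on the board a barrier of 44.0 kcal/mol above the reactant at its lowest located minimum, in free energy (harmonic, 1 atm) at ωB97M-V/def2-TZVP//B3LYP-D3(BJ)/def2-SVP in the gas phase. On the geometry level, going from electronic energy to free energy (harmonic, 1 atm) at B3LYP-D3(BJ)/def2-SVP in the gas phase moves the barrier, counted from the reactant at its lowest located minimum, by 0.5 kcal/mol: the two values count as about the same. We then change the treatment of the low modes and reach a barrier of 43.4 kcal/mol above the reactant at its lowest located minimum, in free energy (low modes after Grimme, 1 atm) at ωB97M-V/def2-TZVP//B3LYP-D3(BJ)/def2-SVP in the gas phase. The last thing to change is the standard state, which brings us to a barrier of 44.0 kcal/mol above the reactant at its lowest located minimum, in free energy (harmonic, 1 M) at ωB97M-V/def2-TZVP//B3LYP-D3(BJ)/def2-SVP in the gas phase. With the low modes treated as before, the board carries a barrier of 43.4 kcal/mol above the reactant at its lowest located minimum, in free energy (low modes after Grimme, 1 M) at ωB97M-V/def2-TZVP//B3LYP-D3(BJ)/def2-SVP in the gas phase.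

The path ends with a reaction energy of -1.3 kcal/mol between the minima at the two ends of the path, in electronic energy at ωB97M-V/def2-TZVP//B3LYP-D3(BJ)/def2-SVP in the gas phase. We also note a reaction energy of -0.9 kcal/mol between the minima at the two ends of the path, in electronic energy at B3LYP-D3(BJ)/def2-SVP in the gas phase.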